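`CS/[CH:8]=[CH:2]/[CH:1]=[CH2:7].O=C[CH:4]=[CH2:5]>>CS[C@@H:8]1[CH:2]=[CH:1][CH2:7][CH2:5][C@H:4]1C=O`

`CS/[CH:8]=[CH:2]/[CH:1]=[CH2:7].O=C(C(F)(F)F)[CH:4]=[CH2:5]>>CS[C@@H:8]1[CH:2]=[CH:1][CH2:7][CH2:5][C@H:4]1C(=O)C(F)(F)F`

Read from left to right, both reactions drawn here are of one class: each is a Diels-Alder reaction.

Single change between the two drawings: the group on C4. The formyl member has a formyl group there, and the trifluoroacetyl member has a trifluoroacetyl group there, a carbonyl carbon bearing a trifluoromethyl group where the formyl group has its hydrogen. The diene is the same molecule in both: a chain of four carbons, C7, C1, C2, C8, with double bonds at C7-C1 and C2-C8, a methylene end at C7, and a sulfur carrying a methyl group on C8. The other molecule has its double bond at C5-C4: C5 is a methylene end, and C4 bears the carbonyl group, as an aldehyde in the formyl member and a ketone in the trifluoroacetyl member. In both reactions C7-C5 forms and C8-C4 forms, and no bond breaks outright. C7-C1 drops to a single bond, C2-C8 drops to a single bond, C5-C4 drops to a single bond, and C1-C2 rises to a double bond. C4 is itself a reacting atom, so the changed group sits directly on an atom that takes on a new bond. The products are six-membered rings, cyclohexenes built from C8, C2, C1, C7, C5 and C4, with the ring double bond at C1-C2. Each ring carries the sulfur and its methyl on C8 and, on the neighbouring C4, the formyl or trifluoroacetyl group of its member.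

Both members' barriers are counted from the separated molecules; no structure is optimised anew for either level: the geometries are those of B3LYP-D3(BJ)/def2-SVP; electronic energy and the gas phase hold for every barrier here; gaps of 1.0 kcal/mol or less are left uncalled. The members are compared by their exo transition states, and the endo ones are left out. The formyl member comes to a barrier of 13.6 kcal/mol at M06-2X/def2-TZVP, the trifluoroacetyl member to one of 9.9 kcal/mol; the gap is 3.7 kcal/mol, and the lower barrier is the trifluoroacetyl member's. The barriers at ωB97M-V/def2-TZVP are 15.2 kcal/mol for the formyl member and 11.5 kcal/mol for the trifluoroacetyl member, a gap of 3.7 kcal/mol with the trifluoroacetyl member as the lower. The change from M06-2X/def2-TZVP to ωB97M-V/def2-TZVP moves the formyl member's barrier by +1.6 kcal/mol and the trifluoroacetyl member's by +1.6 kcal/mol; the gap, the trifluoroacetyl member's barrier less the formyl member's, stays at -3.7 kcal/mol: no move, to the tenth. Taking the counted pairs of the class together, 3,577 pairs of 3,821 reactions, by size, the median move is 0.8 kcal/mol for a barrier and 0.2 kcal/mol for a gap, and eight gaps of ten move by 0.3 kcal/mol or less; counted over the 1,957 pairs whose gap is called at M06-2X/def2-TZVP: the same order at ωB97M-V/def2-TZVP in 1,832, the other order in none, too close to call in 125; this pair is among those counted. Should a further pair of this class come up, what the gap is at M06-2X/def2-TZVP serves as the estimate at ωB97M-V/def2-TZVP, and 0.3 kcal/mol is what eight of ten keep within; a barrier by itself moves by 0.8 kcal/mol in the median, at least twice as far as a gap (0.2 kcal/mol); how true either level is lies outside these numbers. This pair's gap moves by 0.0 kcal/mol, within the 0.3 kcal/mol that eight of ten keep; the order of the two holds, with the trifluoroacetyl member the lower at M06-2X/def2-TZVP as at ωB97M-V/def2-TZVP.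

How often such an estimate holds was counted on some computed cases of the class; for further cases it may hold less often.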